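Student: What happens in this step, and how much does its barrier depend on the kind of calculation behind it?

Tutor: Let us begin with the groups at the reacting atoms, which you can read straight off the reaction as drawn: `C[N+:7](=[CH2:6])[N-:3]C(=O)c1ccccc1.CO[C:9]#[CH:5]>>CO[C:9]1=[CH:5][N:3](C(=O)c2ccccc2)[N:7](C)[CH2:6]1`. As drawn, from left to right, this step is a 1,3-dipolar cycloaddition of an azomethine imine to an alkyne.

In the azomethine imine `[CH2:6]=[N+:7](C)[N-:3]C(=O)c1ccccc1`, N7 carries the positive formal charge and bears a methyl group. It is double-bonded to C6, a methylene end with two hydrogens. Its other neighbour, N3, carries the negative formal charge and bears a benzoyl group, whose carbonyl carbon sits directly on N3. In the alkyne `[CH:5]#[C:9]OC`, C9 and C5 are joined by a triple bond. C9 bears a methoxy group through its oxygen, and C5 bears one hydrogen.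

The reacting ends are C6 and N3 on one partner, C9 and C5 on the other. C6-C9 forms, a new bond from the methylene end to the methoxy-bearing carbon. N3-C5 forms, a new bond from the benzoyl-bearing nitrogen to the hydrogen-bearing carbon. C6-N7 drops to a single bond, and C9-C5 drops to a double bond. What is new in the product `COC1=CN(C(=O)c2ccccc2)N(C)C1` is a five-membered ring of three carbons and two nitrogens, and both nitrogens in it are neutral as drawn.

Gas phase, electronic energies, barriers from the separated molecules; the geometries come from B3LYP-D3(BJ)/def2-SVP. 15.2 kcal/mol at B3LYP/def2-SVP, 7.9 kcal/mol at B3LYP-D3(BJ)/def2-SVP: this step's barrier moves by -7.3 kcal/mol between the two. Eight of ten of the 392 steps of its class computed alike show a move between -10.1 kcal/mol and -7.3 kcal/mol, with a median of -8.6 kcal/mol: this step lies at the upper edge of that span. The barrier at B3LYP-D3(BJ)/def2-SVP of a next step computed alike is estimated by its barrier at B3LYP/def2-SVP with the class's median added, give or take 1.5 kcal/mol: eight of ten or more of the counted steps lay inside. If nothing is added, this step's barrier at B3LYP/def2-SVP is 7.3 kcal/mol off the one at B3LYP-D3(BJ)/def2-SVP; the median puts the sum at 6.6 kcal/mol, a distance of 1.3 kcal/mol: within the allowance. This step is one of the 392 steps counted.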